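I start with what the forecaster could see: the structures, the bonds that change, the level and the medium. The numbers of the calculation stayed hidden from it. So I put myself in the same seat and read the drawing slowly.

Here is the step: `C[N:9]([Cl:5])[B-:4]1([CH:2]2CCCC2)OCCO1>>C[N:9]([B:4]1OCCO1)[CH:2]1CCCC1.[Cl-:5]`.

As drawn, from left to right, this step is a shift of carbon from boron to nitrogen with loss of chloride.

I take the left side. N9 carries a methyl group, Cl5 and B4. B4 carries a formal negative charge, the cyclopentyl carbon C2 and two oxygens. The boron sits in a five-membered ring with two oxygens and two carbons. Now the right side. C2 sits on N9, and boron is neutral with three neighbours. Chloride stands free. So C2-N9 forms, while C2-B4 breaks and N9-Cl5 breaks. Two bonds break and one forms. The methyl group and the ring with its two oxygens stay where they are.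

Next I follow the forecaster's thinking, one point at a time. The forecaster reasoned that the electron pair of the carbon-boron bond would attack nitrogen from the side opposite chloride. It expected a fast step. It argued that the partners would already be joined in one molecule. It thought chloride would be a competent leaving group on nitrogen. It expected a secondary carbon to migrate readily. It judged that the two oxygens on boron would slow the shift modestly. It guessed one figure for the barrier from these points.

Then came the shape of the saddle point. The forecaster pictured a compact arrangement of B4, C2 and N9. It expected C2-B4 to be clearly weakened but unbroken. It expected C2-N9 to be beyond contact and on the way to bonding. It reasoned that breaking and forming would be comparably advanced. It concluded that the transition state would be central.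

Now I open the calculation. Energies need a convention, and I fix it here: unless something else is named, an energy here is an electronic energy with zero-point energy at ωB97M-V/def2-TZVP on geometries from B3LYP-D3(BJ)/ma-def2-SVP (with p functions on hydrogen) in a conductor-like polarizable continuum model of tetrahydrofuran and a barrier is counted from the minimum at the reactant end of the path; the geometries were optimised in that medium too.

I take the height of the step. The calculation gives a barrier of 18.0 kcal/mol in electronic energy with zero-point energy above the minimum at the reactant end of the path at ωB97M-V/def2-TZVP//B3LYP-D3(BJ)/ma-def2-SVP (with p functions on hydrogen) in a conductor-like polarizable continuum model of tetrahydrofuran. The blind forecast of 14.0 kcal/mol for the barrier in electronic energy with zero-point energy above the minimum at the reactant end of the path at ωB97M-V/def2-TZVP//B3LYP-D3(BJ)/ma-def2-SVP (with p functions on hydrogen) in a conductor-like polarizable continuum model of tetrahydrofuran lies 4.0 kcal/mol under the calculated value.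

The two ends of the path come next. The whole step carries a reaction energy that comes to -66.8 kcal/mol in electronic energy with zero-point energy between the minima at the two ends of the path at ωB97M-V/def2-TZVP//B3LYP-D3(BJ)/ma-def2-SVP (with p functions on hydrogen) in a conductor-like polarizable continuum model of tetrahydrofuran.

That settles the energies. I move on to the geometry. The saddle point has a single imaginary frequency of 310i cm-1. Three bonds matter here, so I take them one at a time.

I begin with the bond to boron. The reactant has a C2-B4 distance of 1.64 Å at the reactant end of the path. The optimised saddle structure has a C2-B4 distance of 1.78 Å at the transition state. The forecast of 1.98 Å for C2-B4 is 0.20 Å longer than the calculated value.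

Now the new bond. The product has a C2-N9 distance of 1.46 Å at the product end of the path. Back at the saddle point, the structure shows a C2-N9 distance of 2.32 Å at the transition state. The forecast of 2.15 Å for C2-N9 is 0.17 Å shorter than the calculated value.

The leaving chloride remains. Its bond to nitrogen goes from an N9-Cl5 distance of 1.83 Å at the reactant end of the path to an N9-Cl5 distance of 2.39 Å at the transition state.

Lengths are settled, and I want the electrons next. By bond order is meant the Wiberg bond order in the IAO basis, by charge the IAO charge, at B3LYP-D3(BJ)/ma-def2-SVP (with p functions on hydrogen).

I read the atoms one by one. I see Cl5 with a charge of -0.15 e at the reactant end of the path, then Cl5 with a charge of -0.65 e at the transition state. Nitrogen comes next, with N9 with a charge of -0.34 e at the reactant end of the path, then N9 with a charge of -0.22 e at the transition state. The migrating carbon shows C2 with a charge of -0.23 e at the reactant end of the path, then C2 with a charge of -0.15 e at the transition state.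

I turn to the bond orders at the saddle point. The structure has a C2-N9 bond order of 0.23, a C2-B4 bond order of 0.61 and an N9-Cl5 bond order of 0.38. The bond order of C2-B4 at the transition state, 0.61, is larger than that of N9-Cl5, 0.38. Beside them stands an N9-B4 bond order of 1.01 at the transition state.

What moves in the imaginary mode? N9-Cl5 makes up 57% of the stretching of the three forming and breaking bonds in the imaginary mode, C2-N9 makes up 27% of the stretching of the three forming and breaking bonds in the imaginary mode, and C2-B4 makes up 16% of the stretching of the three forming and breaking bonds in the imaginary mode.

How far has each bond come? C2-N9 stands at 22% of its change in bond order at the transition state. C2-B4 stands at 30% of its change in bond order. N9-Cl5 stands at 58% of its change in bond order. At the transition state, N9-Cl5 is further along than C2-N9, and at the transition state, N9-Cl5 is further along than C2-B4. Along the path the bonds change in one stage. On average the three forming and breaking bonds stand at 37% of their change in bond order at the transition state.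

One question is left, the place of the saddle point on the path. The blind forecast that the transition state would be central does not hold: the saddle point is early.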